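Question: for the step `[NH2+]=[C-:8][NH2:4].C=[CH:2][CH2:3][CH:5]=[O:6]>>[H]/[N:4]=[C:8](\N)[CH2:3][CH:5]([OH:6])[CH:2]=C`, how high is the barrier, and how far does its number differ from one level of theory to another?

Answer: C3-C8, C5-C2 and O6-H4 are the three bonds that have to form, C3-C2 and N4-H4 are the two that have to break, N4-C8 rises to a double bond, and C5-O6 drops to a single bond, as does the bond from C8 to the other nitrogen. C8 is the carbon between the two nitrogen atoms of the reactant with the formal charges. C5 is the aldehyde carbon of the other reactant. The vinyl group leaves C3 and ends on C5, and H4 leaves N4 and ends on O6. The carbon chain of the product runs C8, C3, C5, with a hydroxyl group and the vinyl group on C5.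

The saddle point and the minima on both sides were optimised at B3LYP-D3(BJ)/def2-SVP in the gas phase. Two other levels, B3LYP/def2-SVP and ωB97M-V/def2-TZVP, are single points on those geometries. What does a step with these bond changes cost, and what does each of the other levels do to that number? Barriers are counted from the separated molecules; unless something else is named they are given in electronic energy, in the gas phase, at B3LYP-D3(BJ)/def2-SVP.

The shifts come ahead of the barriers themselves. One of the single points leaves the dispersion term out. For that term, at B3LYP-D3(BJ)/def2-SVP, in electronic energy, the D3(BJ) dispersion term lowers the barrier, counted from the separated molecules, by 4.5 kcal/mol. A change of both functional and basis set leads to the remaining level. In electronic energy in the gas phase, the change from B3LYP-D3(BJ)/def2-SVP to ωB97M-V/def2-TZVP//B3LYP-D3(BJ)/def2-SVP raises the barrier, counted from the separated molecules, by 6.2 kcal/mol.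

What, then, are the barriers themselves? The starting point is a barrier in electronic energy above the separated molecules at B3LYP-D3(BJ)/def2-SVP in the gas phase that comes to 45.5 kcal/mol. The single point with the dispersion term left out yields a barrier in electronic energy above the separated molecules at B3LYP/def2-SVP//B3LYP-D3(BJ)/def2-SVP in the gas phase that comes to 50.0 kcal/mol. The remaining single point yields a barrier in electronic energy above the separated molecules at ωB97M-V/def2-TZVP//B3LYP-D3(BJ)/def2-SVP in the gas phase that comes to 51.7 kcal/mol.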